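What the forecaster saw at the start was this drawing, and you have it in front of you too: `FC(F)(F)/[CH:4]=[CH:6]/[CH:3]=[CH2:8].CN1C(=O)[CH:9]=[CH:2]C1=O>>CN1C(=O)[C@H:9]2[CH2:8][CH:3]=[CH:6][C@H:4](C(F)(F)F)[C@H:2]2C1=O`. Its first thought was that the two ends of the chain should behave differently. The step drawn here, read from left to right, is a Diels-Alder reaction. Partner A is `[CH2:8]=[CH:3]/[CH:6]=[CH:4]/C(F)(F)F`, which bears C3, C4, C6 and C8, and partner B is `CN1C(=O)[CH:9]=[CH:2]C1=O`, which bears C2 and C9.

Before we follow that thought, read the drawing with me. Partner A carries a chain of four carbons, C8, C3, C6 and C4, with double bonds at C8-C3 and C6-C4. C8 is a bare methylene end, and C4 carries the trifluoromethyl group. Partner B is a five-membered ring that holds a nitrogen bearing a methyl group, two carbonyl groups and the double bond C9-C2. What has to change? C8-C9 and C4-C2 are the two new bonds, and they close a six-membered ring in the product. C3-C6 rises to a double bond. C8-C3, C6-C4 and C9-C2 each drop to a single bond.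

Now put yourself in the forecaster's place, with no computer at hand. Which end should bond readily? The forecaster reasoned that the open methylene end at C8 should be nucleophilic, so C8-C9 should be the shorter partial bond. The forecaster argued that the trifluoromethyl group should draw electron density from C4, so C4-C2 should stay the longer one. And the height of the barrier? The forecaster expected the same group to make partner A a poorer electron source, which should push the barrier up. The forecaster reasoned that bringing two molecules together should add an entropic cost on top of the electronic barrier. Where on the path should the transition state lie? The forecaster pictured it as central, with partial bonds formed and the new ring still open. It guessed one figure for the barrier and one for each forming bond.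

Now you can open the calculation. What follows is free energy (harmonic, 1 atm) at ωB97M-V/def2-TZVP on geometries from B3LYP-D3(BJ)/def2-SVP in the gas phase, with each barrier counted from the separated molecules, wherever nothing else is named. How high is the climb, then? The calculation gives a barrier of 32.7 kcal/mol in free energy (harmonic, 1 atm) above the separated molecules at ωB97M-V/def2-TZVP//B3LYP-D3(BJ)/def2-SVP in the gas phase. The blind forecast of 30.0 kcal/mol for the barrier in free energy (harmonic, 1 atm) above the separated molecules at ωB97M-V/def2-TZVP//B3LYP-D3(BJ)/def2-SVP in the gas phase lies 2.7 kcal/mol under the calculated value. Across the whole step, you then have a reaction energy that comes to -32.0 kcal/mol in free energy (harmonic, 1 atm) between the separate, relaxed molecules of the two sides at ωB97M-V/def2-TZVP//B3LYP-D3(BJ)/def2-SVP in the gas phase. The path runs in one stage.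

Let us look at that one saddle point. This path is the exo one, and at its transition state the reacting atoms form a ring of six. Take the methylene end, where the optimised structure has a C8-C9 distance of 2.22 Å at the transition state. The forecast of 2.15 Å for C8-C9 is 0.07 Å shorter than the calculated value and counts as a hit. Move across to the end with the trifluoromethyl group, and you find a C4-C2 distance of 2.35 Å. The forecast of 2.40 Å for C4-C2 is 0.05 Å longer than the calculated value and counts as a hit. Put the two side by side: C8-C9 at the transition state, 2.22 Å, is shorter than C4-C2, 2.35 Å. Where do these distances end up? The product end of the path has a C8-C9 distance of 1.55 Å at the product end of the path, along with a C4-C2 distance of 1.54 Å.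

Distances are one yardstick, and you need a second. The bond orders are of Wiberg's kind, in the IAO basis and the charges are IAO charges, at B3LYP-D3(BJ)/def2-SVP. Start with the bonds already drawn. Within partner A, the transition state has C3-C6 with a bond order of 1.36 at the transition state, C8-C3 with a bond order of 1.51 and C6-C4 with a bond order of 1.51. Partner B contributes C9-C2 with a bond order of 1.47.

Does charge move between the partners? Partner A has given up 0.09 e of charge at the transition state, and partner B has taken up 0.09 e of charge at the transition state. What about the frontier orbitals? Partner A has the HOMO of partner A at -7.2 eV at B3LYP-D3(BJ)/def2-SVP and the LUMO of partner A at -1.8 eV at B3LYP-D3(BJ)/def2-SVP. Partner B has the HOMO of partner B at -7.6 eV at B3LYP-D3(BJ)/def2-SVP and the LUMO of partner B at -2.8 eV at B3LYP-D3(BJ)/def2-SVP. Compare the two possible pairings: the gap from the HOMO of partner A to the LUMO of partner B at B3LYP-D3(BJ)/def2-SVP, 4.4 eV, is smaller than the gap from the HOMO of partner B to the LUMO of partner A at B3LYP-D3(BJ)/def2-SVP, 5.8 eV.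

One question remains for you: how far have the new bonds come? The saddle point has C8-C9 with a bond order of 0.35 at the transition state and C4-C2 with a bond order of 0.30. C8-C9 has covered 36% of the way to its product bond order, and C4-C2 has covered 31% of the way to its product bond order. C8-C9 and C4-C2 are about equally far along at the transition state. On average the two forming bonds stand at 33% of their change in bond order at the transition state. The blind forecast that the transition state would be central does not hold: this is an early transition state.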